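`CC(=O)[N-:8]/[N+:1](C)=[N:7]/C(F)(F)F.Cl[C:9]#[CH:6]>>CC(=O)[N:8]1[N:1](C)[N:7](C(F)(F)F)[C:9](Cl)=[CH:6]1`

`CC(=O)[N-:8]/[N+:1](C)=[N:7]/C(F)(F)F.FC(F)(F)[C:9]#[CH:6]>>CC(=O)[N:8]1[N:1](C)[N:7](C(F)(F)F)[C:9](C(F)(F)F)=[CH:6]1`

The two reactions drawn here belong to one class: read from left to right, each is a 1,3-dipolar cycloaddition of an azimine to an alkyne.

The single change between the two structures lies on the alkyne: C9 bears a chlorine atom in the chloro member and a trifluoromethyl group in the trifluoromethyl member. Everything else is common to both. The azimine is an open chain of three nitrogen atoms. Its terminal atom N8 carries an acetyl group and a formal negative charge, and the central atom N1 carries a methyl group and a formal positive charge. N1 is double-bonded to the other terminal atom, N7, which bears a trifluoromethyl group of its own. The alkyne is terminal: C6 bears a hydrogen atom and is triple-bonded to C9. Two bonds form in each reaction, N7-C9 and N8-C6, each joining a terminal nitrogen atom of the azimine to a carbon atom of the alkyne. No bond breaks as drawn. N7-N1 drops to a single bond, and C9-C6 drops from a triple to a double bond. The varied group stands directly on a reacting atom: C9 gains the new bond to N7, and its neighbour C6 gains the new bond to N8. In each product, N8, N1, N7, C9 and C6 make up a five-membered ring with no formal charges, and every substituent stays on its atom.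

Each structure is the one optimised at B3LYP-D3(BJ)/def2-SVP, whatever the level of its energy; which barrier is the lower is said only for gaps over 1.0 kcal/mol; electronic energy and the gas phase hold for every barrier here; both members' barriers are counted from the separated molecules.

At B3LYP-D3(BJ)/def2-SVP, the chloro member has a barrier of 8.2 kcal/mol and the trifluoromethyl member one of 5.6 kcal/mol: the trifluoromethyl member has the lower one, by 2.6 kcal/mol.

For the chloro member the barrier at B3LYP-D3(BJ)/def2-TZVP is 13.0 kcal/mol, for the trifluoromethyl member it is 11.8 kcal/mol: the trifluoromethyl member has the lower one, by 1.2 kcal/mol.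

The barriers move by +4.8 kcal/mol for the chloro member and by +6.2 kcal/mol for the trifluoromethyl member between B3LYP-D3(BJ)/def2-SVP and B3LYP-D3(BJ)/def2-TZVP; the gap, the trifluoromethyl member's barrier less the chloro member's, goes from -2.6 kcal/mol to -1.2 kcal/mol: a move of 1.4 kcal/mol.

With 532 pairs of 359 reactions of this class counted, the sizes of the moves have these medians: 5.1 kcal/mol for a barrier, 0.6 kcal/mol for a gap; for eight of ten gaps the move is 1.4 kcal/mol or less; the order that is called at B3LYP-D3(BJ)/def2-SVP, in 355 pairs, stands at B3LYP-D3(BJ)/def2-TZVP in 311, is turned round in none and is too close to call in 44; this pair is among those counted.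

Turning to a further pair of the class, the gap at B3LYP-D3(BJ)/def2-TZVP is estimated as the gap at B3LYP-D3(BJ)/def2-SVP, plus or minus 1.4 kcal/mol in eight cases of ten; a single barrier is another matter: its median move, 5.1 kcal/mol, is at least twice the gap's, 0.6 kcal/mol; none of these numbers says how accurate either level is.

With 1.4 kcal/mol, the move of this pair's gap lies within the 1.4 kcal/mol that eight of ten keep; the pair's order holds: the trifluoromethyl member has the lower barrier at B3LYP-D3(BJ)/def2-SVP and at B3LYP-D3(BJ)/def2-TZVP.

How often such an estimate holds was counted on some computed cases of the class; for further cases it may hold less often.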